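Look at the groups around the reacting atoms in this step: `CC[C:8]1=[C:3](OC)[CH2:2][C:6](=O)[O:7][CH2:4]1>>CC[C:8]([C:3](OC)=[CH2:2])=[CH2:4].O=[C:6]=[O:7]`.

As drawn, from left to right, this step is a retro-hetero-Diels-Alder loss of carbon dioxide from a 3,6-dihydro-2-pyranone to a diene.

What sits on those atoms? C8 bears an ethyl group and C3 a methoxy group, and these two carbons share the double bond of the ring. C2 and C4 are methylene carbons, each with two hydrogens. C2 stands between C3 and C6, and C4 stands between C8 and O7. C6 is the carbonyl carbon of the ester group, with its carbonyl oxygen outside the ring, and O7 is the oxygen of that group inside the ring.

How large is the ring, then? You count six atoms: C8, C3, C2, C6, O7 and C4, in that order around it.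

Which bonds change? Two bonds break, C2-C6 and C4-O7. The other four bonds of the ring stay in place and change their order: C2-C3 rises to a double bond, C8-C4 rises to a double bond, O7-C6 rises to a double bond, and C3-C8 drops to a single bond. No bond inside the ethyl or the methoxy group changes.

And what do you have on the right? The ring is gone, and two molecules stand there. One is carbon dioxide, `O=[C:6]=[O:7]`, where C6 bears two double bonds to oxygen. The other is the diene `[CH2:4]=[C:8](CC)[C:3](=[CH2:2])OC`: C2 and C4 are now its methylene ends, C3 keeps the methoxy group, and C8 keeps the ethyl group.

In this class one molecule passes through the saddle point; level, geometries and harmonic frequencies: B3LYP-D3(BJ)/def2-SVP, gas phase; both barriers count from the reactant at its lowest located minimum.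

Vibrations keep half a quantum each even at absolute zero: the zero-point energy; its change on the way to the saddle point goes into the barrier.

This reaction's barrier: 28.7 kcal/mol in electronic energy, 27.2 kcal/mol with zero-point energy; the correction is -1.5 kcal/mol.

491 reactions of the class are counted: their median correction is -2.5 kcal/mol, and four of five run from -2.8 kcal/mol to -2.1 kcal/mol.

A margin of 0.4 kcal/mol around the electronic barrier less 2.5 kcal/mol took in at least four in five of these reactions: keep it for a further reaction.

What the median correction gives here, 26.2 kcal/mol, misses the computed 27.2 kcal/mol by 1.0 kcal/mol: outside the margin.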